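`C[C@@]1(CO)C[C@:8]2(C)[N:5]=[CH:6][C@H:4]1[N:1]=[N:2]2`

C8-N2 breaks and N1-C4 breaks, and as drawn no new bond forms between separate atoms. C8-N5 rises to a double bond, C4-C6 rises to a double bond and C6-N5 drops to a single bond, while N1 and N2 leave as dinitrogen. The starting material is the bicycle `C[C@@:8]12C[C@@](C)(CO)[C@@H:4]([CH:6]=[N:5]1)[N:1]=[N:2]2`, with its nitrogen-nitrogen double bond bridging C4 and C8, and out come `CC1=NC=C[C@](C)(CO)C1` and `N#N`.

Anyone planning around this loss of nitrogen asks how high the climb to the saddle point is. When somebody quotes "the barrier", what kind of energy is meant, and where does the count start?

For the numbers that come, the level is ωB97M-V/def2-TZVP//B3LYP-D3(BJ)/def2-SVP in the gas phase and the energies are given in electronic energy, unless something else is named; a barrier is counted from the reactant at its lowest located minimum. The bare climb for this bicycle comes out as a 10.3 kcal/mol barrier in electronic energy above the reactant at its lowest located minimum at ωB97M-V/def2-TZVP//B3LYP-D3(BJ)/def2-SVP in the gas phase.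

Now the vibrations go in, beginning with the zero-point energy. With that term included, the step has an 8.5 kcal/mol barrier in electronic energy with zero-point energy above the reactant at its lowest located minimum at ωB97M-V/def2-TZVP//B3LYP-D3(BJ)/def2-SVP in the gas phase. Going from electronic energy to electronic energy with zero-point energy at B3LYP-D3(BJ)/def2-SVP in the gas phase lowers the barrier, counted from the reactant at its lowest located minimum, by 1.8 kcal/mol.

Heat at constant pressure comes next. The enthalpy of activation is the heat that must be supplied at constant pressure to take a mole of the starting molecule up to the saddle point. For this step the calculation has an 8.6 kcal/mol barrier in enthalpy above the reactant at its lowest located minimum at ωB97M-V/def2-TZVP//B3LYP-D3(BJ)/def2-SVP in the gas phase. Going from electronic energy to enthalpy at B3LYP-D3(BJ)/def2-SVP in the gas phase lowers the barrier, counted from the reactant at its lowest located minimum, by 1.6 kcal/mol.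

Then comes the free energy, the kind a synthetic chemist usually asks for. The step shows an 8.4 kcal/mol barrier in free energy (harmonic, 1 atm) above the reactant at its lowest located minimum at ωB97M-V/def2-TZVP//B3LYP-D3(BJ)/def2-SVP in the gas phase. Going from electronic energy to free energy (harmonic, 1 atm) at B3LYP-D3(BJ)/def2-SVP in the gas phase lowers the barrier, counted from the reactant at its lowest located minimum, by 1.9 kcal/mol.

The low modes can be handled another way, and that treatment gives an 8.4 kcal/mol barrier in free energy (low modes after Grimme, 1 atm) above the reactant at its lowest located minimum at ωB97M-V/def2-TZVP//B3LYP-D3(BJ)/def2-SVP in the gas phase.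

The standard state is the last choice to settle. The harmonic treatment there gives an 8.4 kcal/mol barrier in free energy (harmonic, 1 M) above the reactant at its lowest located minimum at ωB97M-V/def2-TZVP//B3LYP-D3(BJ)/def2-SVP in the gas phase. With the treatment after Grimme, the step carries an 8.4 kcal/mol barrier in free energy (low modes after Grimme, 1 M) above the reactant at its lowest located minimum at ωB97M-V/def2-TZVP//B3LYP-D3(BJ)/def2-SVP in the gas phase.

That leaves the starting point. This step begins from one molecule, so there are no partners to separate at the start of the count. Everything so far starts from the reactant at its lowest located minimum. The path itself has a minimum at its reactant end, a second place to begin, and from there the calculation reports an 8.9 kcal/mol barrier in electronic energy above the minimum at the reactant end of the path at ωB97M-V/def2-TZVP//B3LYP-D3(BJ)/def2-SVP in the gas phase.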